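Which new bond has come further at the transition state of this step, and how high does that point lie?

The step as drawn is `FC(F)(F)C[C:3]#[CH:2].C1CO[BH:8]O1>>FC(F)(F)C/[CH:3]=[CH:2]/[B:8]1OCCO1`. As drawn, from left to right, this step is a hydroboration of an alkyne by a free monomeric borane, boron and hydrogen adding to one side over four centres. Partner A is `[CH:2]#[C:3]CC(F)(F)F`, which bears C2 and C3, and partner B is `[BH:8]1OCCO1`, which bears H8 and B8.

Start with the drawn structures. On the left, C2 and C3 share a triple bond; on the right, they share a double bond. C2 carries its own hydrogen, and C3 carries a methylene end bearing the trifluoromethyl group. B8 carries H8. The boron-bearing ring has five members, two of them oxygen atoms. Two bonds form, C2-B8 and C3-H8, and one breaks, B8-H8.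

Do these changes come in one stage, or does an intermediate stand between the two sides? Along the path the bonds change in one stage.

How long are the three bonds at the saddle point? The optimised structure has C2-B8 at 1.76 Å and C3-H8 at 1.69 Å and B8-H8 at 1.28 Å at the transition state. Beside these stand the two ends of the path: a B8-H8 distance of 1.20 Å at the reactant end of the path, then a C2-B8 distance of 1.55 Å at the product end of the path and a C3-H8 distance of 1.10 Å.

How far has each bond come by that point? By bond order is meant the Wiberg bond order in the IAO basis, by charge the IAO charge, at B3LYP-D3(BJ)/def2-SVP. At the transition state, C2-B8 is further along than C3-H8. In figures, C2-B8 stands at 53% of its change in bond order at the transition state, and C3-H8 stands at 18% of its change in bond order. B8-H8 stands at 32% of its change in bond order. Where does this place the saddle point between the two sides? On average the three forming and breaking bonds stand at 34% of their change in bond order, and the transition state is early.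

Which partner gives electrons? Partner A has given up 0.20 e of charge at the transition state, and partner B has taken up 0.20 e of charge at the transition state. The carbon receiving the hydrogen shows -0.03 e on C3 at the reactant end of the path and then 0.11 e on C3 at the transition state.

What does it cost to bend each partner into shape? Energies enter here. Energies are given in electronic energy at ωB97M-V/def2-TZVP//B3LYP-D3(BJ)/def2-SVP in the gas phase and a barrier is counted from the separated molecules, unless something else is named. The electronic distortion energy of partner A at B3LYP-D3(BJ)/def2-SVP in the gas phase, 9.2 kcal/mol, is smaller than that of partner B, 27.6 kcal/mol. Against that cost stands an electronic interaction energy of -3.1 kcal/mol between the two distorted partners at the transition state at B3LYP-D3(BJ)/def2-SVP in the gas phase.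

How high, then, is the top of the path? The climb comes out as a 35.8 kcal/mol barrier at ωB97M-V/def2-TZVP//B3LYP-D3(BJ)/def2-SVP in the gas phase, in electronic energy, above the separated molecules. Where does the step end? The calculation closes it with a reaction energy of -51.2 kcal/mol at ωB97M-V/def2-TZVP//B3LYP-D3(BJ)/def2-SVP in the gas phase, in electronic energy, between the separate, relaxed molecules of the two sides.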